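Let us start with the drawing, `[H]/[N:6]=[CH:5]\[C:1](O)=[C:2](/N)O>>N[C@@:2]1(O)[C@H:5]2[NH:6][C@:1]21O`, and just read which groups sit where. C1 and C2 are joined by a double bond. C1 carries a hydroxyl group and is bonded to C5. C2 carries a hydroxyl group and an amino group. C5 bears one hydrogen and is double-bonded to N6, and N6 bears a hydrogen as well. So we have a chain of four reacting atoms, C2, C1, C5, N6, with two double bonds and a single bond between them.

Now the product, `N[C@@:2]1(O)[C@H:5]2[NH:6][C@:1]21O`. C2-C5 forms and C1-N6 forms. C2-C1 drops to a single bond, and C5-N6 drops to a single bond. As drawn, the product holds two three-membered rings that share one edge, and every substituent stays on the atom where it began. At the saddle point the reacting atoms form a ring of four atoms.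

What do we want to know? How high is the barrier for this closure, and how far does that number depend on the level at which we evaluate it? We need a convention before any energy goes on the board: the level is B3LYP-D3(BJ)/def2-SVP in the gas phase and the energies are given in electronic energy, unless something else is named; a barrier is counted from the minimum at the reactant end of the path. The saddle point and the minima on both sides were optimised at that level, and every other level is a single point on those same structures.

We begin with the dispersion term. Here at B3LYP-D3(BJ)/def2-SVP, in electronic energy, the D3(BJ) dispersion term moves the barrier, counted from the minimum at the reactant end of the path, by 0.3 kcal/mol, which counts as about the same.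

Two levels remain on our board. We write down what the calculation has for each: in electronic energy in the gas phase, the change from B3LYP-D3(BJ)/def2-SVP to M06-2X/def2-TZVP//B3LYP-D3(BJ)/def2-SVP raises the barrier, counted from the minimum at the reactant end of the path, by 1.6 kcal/mol.

Then comes the remaining one: in electronic energy in the gas phase, the change from B3LYP-D3(BJ)/def2-SVP to ωB97M-V/def2-TZVP//B3LYP-D3(BJ)/def2-SVP moves the barrier, counted from the minimum at the reactant end of the path, by 0.2 kcal/mol, which counts as about the same.

With the shifts written down, we can put the barriers themselves beside the arrow: keeping the structures of the saddle point and of the minima on both sides as B3LYP-D3(BJ)/def2-SVP gave them, the barrier in electronic energy above the minimum at the reactant end of the path in the gas phase is 82.0 kcal/mol at B3LYP-D3(BJ)/def2-SVP, 81.7 kcal/mol at B3LYP/def2-SVP, 83.7 kcal/mol at M06-2X/def2-TZVP and 82.3 kcal/mol at ωB97M-V/def2-TZVP.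

What about the other end of the path, where the bicyclic product sits? We now write the reaction energies on the board. The geometry's own level yields a 49.3 kcal/mol reaction energy in electronic energy between the minima at the two ends of the path at B3LYP-D3(BJ)/def2-SVP in the gas phase. Leaving the dispersion term out, we get a 48.6 kcal/mol reaction energy in electronic energy between the minima at the two ends of the path at B3LYP/def2-SVP//B3LYP-D3(BJ)/def2-SVP in the gas phase. The third entry on the board is a 40.7 kcal/mol reaction energy in electronic energy between the minima at the two ends of the path at M06-2X/def2-TZVP//B3LYP-D3(BJ)/def2-SVP in the gas phase. The fourth entry is a 43.1 kcal/mol reaction energy in electronic energy between the minima at the two ends of the path at ωB97M-V/def2-TZVP//B3LYP-D3(BJ)/def2-SVP in the gas phase.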